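The question is which bonds change when ethanimine and formamide combine, and how the barrier of that step is to be stated. As drawn, `[H]/[N:2]=[CH:1]/C.N[CH:9]=[O:7]>>C[CH:1]1[O:7][CH:9](N)[NH:2]1`, the imine carries a methyl group and one hydrogen on C1 and one hydrogen on N2, and the amide carries an amino group and one hydrogen on C9, with O7 bearing nothing beyond its double bond to C9. Sorted by what happens to the bonds, this step stands with steps that start from two molecules, from a public data set, recomputed at one level, in which likewise a carbon-nitrogen bond forms, a carbon-oxygen bond forms, a carbon-nitrogen double bond becomes a single bond and a carbon-oxygen double bond becomes a single bond. Of a structure only the changing bonds, and which of them have an atom in common, decide on membership; 9 non-hydrogen atoms is the largest member's size. Ethanimine contributes its carbon-nitrogen double bond, C1-N2, and formamide contributes its carbon-oxygen double bond, C9-O7. Neither molecule carries a formal charge. Two bonds form between the molecules. N2-C9 forms between the imine nitrogen and the carbonyl carbon of the amide, and C1-O7 forms between the imine carbon and the carbonyl oxygen. C1-N2 drops to a single bond, and C9-O7 drops to a single bond. At the saddle point the reacting atoms C1, N2, C9 and O7 form a ring of four atoms. The product `C[CH:1]1[NH:2][CH:9](N)[O:7]1` has a new four-membered ring of two carbons, one oxygen and one nitrogen. C1 now bears the ring oxygen and the ring nitrogen beside its methyl group, C9 bears the same two beside its amino group, O7 bears two carbons, and N2 bears two carbons and its hydrogen. One level throughout, B3LYP-D3(BJ)/def2-SVP, geometries and harmonic frequencies included; 298.15 K, ideal gases at 1 atm each; in this class two molecules meet at the saddle point; each barrier is taken from the separated molecules. Zero-point energy, thermal enthalpy and entropy all change on the way up; the first two changes, and minus the temperature times the third, make the electronic barrier a free energy of activation. A correction of +14.1 kcal/mol leads from this step's barrier of 44.4 kcal/mol in electronic energy to 58.5 kcal/mol in free energy. At the saddle point the two partners travel and tumble as one body; the free motion that is lost shows in the entropy term, +13.4 kcal/mol by itself. Counted over 46 of the class's steps, the correction has a median of +14.1 kcal/mol; the middle four fifths reach from +12.8 kcal/mol to +15.1 kcal/mol; the step told here lies inside that range. The rule to carry over: electronic barrier plus 14.1 kcal/mol gives the barrier in free energy, within 1.3 kcal/mol for at least four in five counted steps. Here: 58.5 kcal/mol by the sum, 58.5 kcal/mol by the calculation: 0.0 kcal/mol apart, inside the margin.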